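The bonds to be made and the bonds to be broken are read from the labelled reaction `[CH:4]#[N+:8][NH-:6].C/[N:5]=[CH:1]/CC(F)F>>C[N:5]1[CH:4]=[N:8][NH:6][C@H:1]1CC(F)F`. The step drawn here, read from left to right, is a 1,3-dipolar cycloaddition of a nitrile imine to an imine. The left side holds two molecules. The nitrile imine `[CH:4]#[N+:8][NH-:6]` is a chain of three heavy atoms: C4 carries one hydrogen and is triple-bonded to N8, which bears a formal positive charge, and N8 is joined to N6, which carries one hydrogen and a formal negative charge. The imine `C/[N:5]=[CH:1]/CC(F)F` has a double bond between N5 and C1; N5 carries a methyl group, and C1 carries one hydrogen and a methylene group, which is joined to a carbon bearing two fluorines and one hydrogen. The right side holds one neutral molecule, `C[N:5]1[CH:4]=[N:8][NH:6][C@H:1]1CC(F)F`. Two bonds are new there: C4-N5 joins the carbon end of the nitrile imine to the imine nitrogen, and N6-C1 joins its nitrogen end to the imine carbon. A ring of five atoms closes, made up of N5, C4, N8, N6 and C1. No atom pair is parted outright; C4-N8, triple on the left, is a double bond on the right, and N5-C1 drops to a single bond. C1 is a stereocentre in the product, drawn with one defined configuration. Each reaction energy is taken between the separate, relaxed molecules of the two sides; both levels are run on one set of geometries, from B3LYP-D3(BJ)/def2-SVP; all energies are electronic energies in the gas phase. For this step the calculation gives a reaction energy of -61.7 kcal/mol at M06-2X/def2-TZVP and of -63.9 kcal/mol at ωB97M-V/def2-TZVP: the reaction energy shifts by -2.2 kcal/mol. Among the 49 steps counted for this class, shifts run from -3.2 kcal/mol to -1.9 kcal/mol in eight cases of ten, with a median of -2.6 kcal/mol; this step is among those counted and lies inside that span. Given a further step of the class, take 2.6 kcal/mol off the value at M06-2X/def2-TZVP, and the result estimates its reaction energy at ωB97M-V/def2-TZVP, give or take 0.7 kcal/mol, as far as that span reaches from the median; the margin is on the shift between the two levels alone, not on how accurate either level is. Applied to this step, the rule turns -61.7 kcal/mol into -64.3 kcal/mol (less 2.6 kcal/mol); the value computed at ωB97M-V/def2-TZVP is -63.9 kcal/mol, a gap of 0.4 kcal/mol, inside the margin.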